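`[H]/[N:3]=[CH:9]/C.[H]/N=[C:6](\C)[OH:1]`

Two bonds have to be made here, C6-N3 and O1-C9, and one bond, C6-O1, has to break. The partners are `[H]/[N:3]=[CH:9]/C`, a small imine, and `[H]/N=[C:6](\C)[OH:1]`, which carries a hydroxyl group on the carbon C6 of its own carbon-nitrogen double bond. In the product `[H]/N=[C:6](\C)[NH:3][CH:9](C)[OH:1]` the hydroxyl group has left C6 and now stands on C9, while the nitrogen N3 has taken its place on C6. As drawn, C9-N3 drops to a single bond, and the hydrogen on O1 stays where it was. Written out whole, the step is `[H]/[N:3]=[CH:9]/C.[H]/N=[C:6](\C)[OH:1]>>[H]/N=[C:6](\C)[NH:3][CH:9](C)[OH:1]`.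

All the atoms that change partners are neighbours of one another: C6 is tied to O1, O1 reaches for C9, C9 is tied to N3, and N3 reaches for C6. At the saddle point the reacting atoms form a ring of four atoms. The geometries were optimised at B3LYP-D3(BJ)/def2-SVP in the gas phase; every other level is a single point on those structures.

What does such an exchange of groups cost? And how does the answer depend on the level chosen for the energy? Before any value is quoted, the convention needs stating: energies are given in electronic energy at B3LYP-D3(BJ)/def2-SVP in the gas phase, unless something else is named, and a barrier is counted from the separated molecules.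

For the geometry's own level the result is a 55.2 kcal/mol barrier in electronic energy above the separated molecules at B3LYP-D3(BJ)/def2-SVP in the gas phase. The next level on the same structures yields a 60.4 kcal/mol barrier in electronic energy above the separated molecules at B3LYP/def2-SVP//B3LYP-D3(BJ)/def2-SVP in the gas phase. Then comes a 60.0 kcal/mol barrier in electronic energy above the separated molecules at M06-2X/def2-TZVP//B3LYP-D3(BJ)/def2-SVP in the gas phase. The fourth level brings a 57.9 kcal/mol barrier in electronic energy above the separated molecules at ωB97M-V/def2-TZVP//B3LYP-D3(BJ)/def2-SVP in the gas phase.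

A chemist who reads a barrier in a paper wants to know what separates these values from the one at the geometry's own level, so the differences come next, in the same order of levels. Set against B3LYP-D3(BJ)/def2-SVP, B3LYP/def2-SVP//B3LYP-D3(BJ)/def2-SVP raises the barrier, counted from the separated molecules, by 5.2 kcal/mol, both in electronic energy in the gas phase. Set against B3LYP-D3(BJ)/def2-SVP, M06-2X/def2-TZVP//B3LYP-D3(BJ)/def2-SVP raises the barrier, counted from the separated molecules, by 4.7 kcal/mol, both in electronic energy in the gas phase. Set against B3LYP-D3(BJ)/def2-SVP, ωB97M-V/def2-TZVP//B3LYP-D3(BJ)/def2-SVP raises the barrier, counted from the separated molecules, by 2.7 kcal/mol, both in electronic energy in the gas phase.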